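Here is the problem as it is set. We have one step, `C[CH2:1][C@@H:4](N)[CH:7]=O>>C/[CH:1]=[CH:4]/N.O=[CH2:7]`, in which an amino aldehyde falls apart into an enamine and formaldehyde. How high is the barrier, and where between reactant and products does the transition state stand? For the convention, energies are given in electronic energy at B3LYP-D3/TZVP in the gas phase, unless something else is named, and a barrier is counted from the reactant as the data set optimised it on its own. The energies are the RGD1 data set's own, at B3LYP-D3/TZVP; the set assigned the saddle point to this reaction with a trained classifier and reports no path followed from it at a DFT level; bond orders and charges are ours, at B3LYP-D3(BJ)/def2-SVP on the data set's geometries.

We begin with the structures. In the reactant, C1 carries H1 and a methyl group, C4 carries the amino group, and C7 is the aldehyde carbon, bonded to C4. In the products, the former H1 sits on C7, which now belongs to formaldehyde. So C7-H1 forms, C1-H1 breaks and C4-C7 breaks. Between C1 and C4 the enamine has its double bond. The reacting atoms are C1, C4, C7 and H1, so the transition state holds a ring of four atoms.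

What would one say about the height from the drawing alone? The forecaster reasoned that a ring of four atoms is an awkward frame for moving a hydrogen while a carbon-carbon bond is cleaved. It thought that H1 would go over to the carbonyl carbon as a hydride. The forecaster argued that the lone pair of the amino group could take up the positive character growing on C4, and it thought that this help would ease the fragmentation. The forecaster judged that the bonds given up should outweigh the bonds won, so it expected an energy cost on the product side and a high barrier.

The calculation gives a barrier of 70.6 kcal/mol in electronic energy at B3LYP-D3/TZVP in the gas phase (above the reactant as the data set optimised it on its own). On that number, the blind forecast of 68.0 kcal/mol for the barrier in electronic energy at B3LYP-D3/TZVP in the gas phase (above the reactant as the data set optimised it on its own) came out 2.6 kcal/mol too low. For the two sides the calculation gives a reaction energy of 25.4 kcal/mol in electronic energy at B3LYP-D3/TZVP in the gas phase (between the molecules of the two sides, each as the data set optimised it on its own). The way back from enamine and formaldehyde has a reverse barrier of 45.2 kcal/mol in electronic energy at B3LYP-D3/TZVP in the gas phase (above the separate products, each as the data set optimised it on its own).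

Now the geometry of the ring. The forecaster expected the carbon-carbon bond to the aldehyde carbon to be substantially broken at the saddle point, because it thought that the amino group would let that bond loosen. It pictured the hydrogen between its two carbons, and it guessed that it would stand somewhat closer to the carbon it leaves.

The calculated saddle point shows C7-H1 at 1.24 Å and C1-H1 at 1.59 Å and C4-C7 at 1.75 Å at the transition state. The guess that the hydrogen would stand closer to the carbon it leaves did not hold: it stands closer to C7. On the bond to hydrogen, the forecast of 1.45 Å for C7-H1 came out 0.21 Å too long. On the carbon-carbon bond, the forecast of 2.10 Å for C4-C7 came out 0.35 Å too long.

How far has each bond come? Before we put numbers on the board, a word on what they mean: the bond orders are of Wiberg's kind, in the IAO basis and the charges are IAO charges, at B3LYP-D3(BJ)/def2-SVP on the data set's geometries. For the hydrogen's two bonds, C7-H1 stands at 66% of its change in bond order at the transition state, and C1-H1 stands at 74% of its change in bond order. For the carbon-carbon bond, C4-C7 stands at 34% of its change in bond order. Set against the bonds to hydrogen, C7-H1 is further along than C4-C7 at the transition state, and at the transition state, C4-C7 is less advanced than C1-H1. The bond that is double in the enamine shows a C4-C1 bond order of 1.13 at the transition state. Over the ring as a whole, the three forming and breaking bonds have made 58% of their change in bond order on average.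

In short: a barrier of 70.6 kcal/mol in electronic energy at B3LYP-D3/TZVP in the gas phase (above the reactant as the data set optimised it on its own); a central transition state.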